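`C[Si](C)(C)[C@H:6]1[CH:2]=[CH:3][O:8]1>>C[Si](C)(C)/[CH:6]=[CH:2]/[CH:3]=[O:8]`

`CCC(=O)[C@H:6]1[CH:2]=[CH:3][O:8]1>>CCC(=O)/[CH:6]=[CH:2]/[CH:3]=[O:8]`

Each of the two reactions drawn here, read from left to right, is a four-electron ring opening of a 2H-oxete.

The same ring stands in the trimethylsilyl member and the propanoyl member: four atoms, three of them carbon and one oxygen, with one carbon-carbon double bond. In both, O8-C6 breaks and the ring opens. No bond forms between atoms that were apart. C2-C6 rises to a double bond, C3-C2 drops to a single bond and O8-C3 rises to a double bond, and O8 ends as the oxygen of an aldehyde at C3. The one group that is changed sits on C6, an atom at one end of the breaking bond: a trimethylsilyl group, attached through silicon, in the trimethylsilyl member, and a propanoyl group, attached through its carbonyl carbon, in the propanoyl member. The products are open chains with that group on C6 and the aldehyde carbon C3 trans across C2-C6; the propanoyl member's product also carries a ketone carbonyl on C6.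

Electronic energy and the gas phase hold for every barrier here; gaps of 1.0 kcal/mol or less are left uncalled; the energies at both levels rest on the geometries optimised at B3LYP-D3(BJ)/def2-SVP; either member's barrier starts from the reactant at its lowest located minimum.

The barriers at B3LYP-D3(BJ)/def2-SVP are 25.4 kcal/mol for the trimethylsilyl member and 26.3 kcal/mol for the propanoyl member; at 0.9 kcal/mol apart the two are too close to call.

At B3LYP-D3(BJ)/def2-TZVP, the trimethylsilyl member has a barrier of 23.0 kcal/mol and the propanoyl member one of 24.5 kcal/mol; the trimethylsilyl member's is the lower by 1.5 kcal/mol.

With the change of level the trimethylsilyl member's barrier moves by -2.4 kcal/mol and the propanoyl member's by -1.8 kcal/mol; with its sign, as the propanoyl member's barrier less the trimethylsilyl member's, the gap reads +0.9 kcal/mol and then +1.5 kcal/mol: a move of 0.6 kcal/mol.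

Among 368 counted pairs that 264 reactions of the class form, a single barrier moves by a median of 1.8 kcal/mol, the gap of a pair by a median of 0.3 kcal/mol, signs left aside; eight of ten gaps keep within 0.6 kcal/mol; among the 296 pairs with a called gap at B3LYP-D3(BJ)/def2-SVP the order is the same at B3LYP-D3(BJ)/def2-TZVP for 291, the other way round for none and too close to call for 5; the count holds this pair too.

Turning to a further pair of the class, the gap at B3LYP-D3(BJ)/def2-SVP carries over to B3LYP-D3(BJ)/def2-TZVP as it is, within 0.6 kcal/mol in eight cases of ten; against a gap's 0.3 kcal/mol, a barrier's own median move is 1.8 kcal/mol: twice as much or more; these numbers are on the change of level alone, not on how true either level is.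

For this pair the gap's move is 0.6 kcal/mol: within the 0.6 kcal/mol of eight in ten; and an order that cannot be called at B3LYP-D3(BJ)/def2-SVP is called at B3LYP-D3(BJ)/def2-TZVP: the lower barrier is the trimethylsilyl member's.

How often such an estimate holds was counted on some computed cases of the class; for further cases it may hold less often.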